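At the reactant end of the path every bond still stands as drawn on the left, and a sceptic asks what may be taken from that drawing alone. The step is `CC(=O)OCc1ccc[c:3]([N+:5]#[C-:4])c1>>CC(=O)OCc1ccc[c:3]([C:4]#[N:5])c1`. The step drawn here, read from left to right, is a rearrangement of an isocyanide to a nitrile.

Take the left side. A ring of six carbons carries, at C3, the nitrogen N5, and N5 is triple-bonded to the terminal carbon C4. Formal charges sit on these two atoms: plus on N5, minus on C4. Meta to C3 the ring bears a methylene group, and this methylene group is joined to the oxygen of an ester group. Now the right side. The same ring carries, at C3, the carbon C4, and C4 is triple-bonded to N5, which ends the chain. Neither atom bears a formal charge there. The side chain with the ester group is drawn alike on both sides, and a triple bond between C4 and N5 is drawn on both sides too. The drawing asks for two changes at C3: C3-C4 forms and C3-N5 breaks.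

What the drawing leaves open is easy to state. How high does the energy stand at the top of the path? Where on the path does the transition state lie? Does the path pass through one stage or several? Do the two bonds change together or one after the other? And how do the two ends of the path compare in energy? Each question needs a number, and a number needs its terms.

Unless something else is named, an energy here is an electronic energy at B3LYP-D3(BJ)/def2-SVP in the gas phase, and a barrier is counted from the minimum at the reactant end of the path. Charges are IAO charges and bond orders are Wiberg bond orders in the IAO basis.

What is there to look at in the molecule on the climb? Two distances at C3, each with its bond order. In the calculation, at 4% of the stretch of the path in which the bonds change the electronic energy at B3LYP-D3(BJ)/def2-SVP in the gas phase is 20.0 kcal/mol above the minimum at the reactant end of the path, with C3-C4 at 2.27 Å (bond order 0.06), C3-N5 at 1.43 Å (0.96).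

The next thing to ask about is the top of the path. The calculation finds a barrier in electronic energy above the minimum at the reactant end of the path at B3LYP-D3(BJ)/def2-SVP in the gas phase that comes to 42.1 kcal/mol. Right beside it stands a barrier in electronic energy above the minimum at the reactant end of the path at ωB97M-V/def2-TZVP//B3LYP-D3(BJ)/def2-SVP in the gas phase that comes to 37.1 kcal/mol.

Where does that saddle point sit? The transition state lies at 63% of the stretch of the path in which the bonds change. Judged by how far the bond changes have come, the transition state is late. What do the atoms at C3 look like there? At 63% of the stretch of the path in which the bonds change the electronic energy at B3LYP-D3(BJ)/def2-SVP in the gas phase is 42.1 kcal/mol above the minimum at the reactant end of the path, with C3-C4 at 1.64 Å (bond order 0.69), C3-N5 at 1.79 Å (0.45).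

Is there any resting place along the way that needs its own count? The path has a single stage.

Now the question of sequence, taken one bond at a time. C3-C4 is half changed at 54% of the stretch of the path in which the bonds change, and C3-N5 is half changed at 57% of that stretch.

One more look remains, on the far side of the saddle point: what stands at C3 there? At 97% of the stretch of the path in which the bonds change the electronic energy at B3LYP-D3(BJ)/def2-SVP in the gas phase is 22.1 kcal/mol above the minimum at the reactant end of the path, with C3-C4 at 1.49 Å (bond order 0.99), C3-N5 at 2.21 Å (0.05). At 97% of that stretch the path is not yet at its end: the energy there lies 41.4 kcal/mol above the minimum at the product end of the path. The whole step comes with a reaction energy of -19.3 kcal/mol in electronic energy between the minima at the two ends of the path at B3LYP-D3(BJ)/def2-SVP in the gas phase.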